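Two bonds are in question in `C(O)(=O)C1=C[C@H]([C@H](NC(C)=O)[C@@H](N)C1)[N:4]1CC(C1)(CC)CC.C([CH2:1][Br:7])=C>>[N+:4]1(CC(CC)(CC)C1)([CH2:1]C=C)[C@H]1[C@H](NC(=O)C)[C@@H](N)CC(C(O)=O)=C1.[Br-:7]`: N4-C1 and C1-Br7. N4-C1 forms and C1-Br7 breaks. The step is a halide displacement at carbon by a tertiary amine.

What stands on the nitrogen that has to bond? The substrate holds a four-membered ring of three carbons and one nitrogen, and one of its ring carbons bears two ethyl groups. That ring nitrogen is N4. Its third substituent is a carbon of a six-membered ring of carbons, and in the reactant N4 carries no hydrogen. The six-membered ring also holds a carbon-carbon double bond, a carboxylic acid group, an amino group and an acetylamino group. The carbon on N4 has two ring neighbours: one alkene carbon, and the carbon with the acetylamino group.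

What stands on the carbon under attack? C1 is a methylene carbon, bonded to Br7 and to a vinyl group. In the products N4 bears four carbons and a formal positive charge, and Br7 is a bromide ion.

What do the two bonds measure where each is whole? The computation shows C1-Br7 at 1.97 Å at the start of the path, beside N4-C1 at 1.53 Å at the path's end.

And where both are partial? The optimised saddle point has lengths of 2.03 Å for N4-C1 and 2.59 Å for C1-Br7 at the saddle point.

How close to a straight line do the three reacting atoms stand? They span an angle N4-C1-Br7 of 158° at the saddle point.

How much bonding does each of the two contacts carry? Here Wiberg bond orders and charges stem from GFN2-xTB. The same structure carries N4-C1 with a bond order of 0.34 in the transition structure and C1-Br7 with a bond order of 0.43.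

Which partner supplies the electrons for the new bond? The substrate has given up charge at the saddle point, and the allyl bromide has taken up charge at the transition state.

How high is this step? Barriers start from the partners' complex, as gas-phase free energy (298 K, 1 atm, Grimme's treatment of low modes), except where stated. Both energies and geometries were produced by OrbMol v2, a neural network potential. The step as drawn carries a barrier of 30.7 kcal/mol. One initial conformer lies behind the barrier. The potential aims to copy ωB97M-V with def2-TZVPD.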